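Question: for the addition of `NC=O` across `C[C-]=[N+]=C(C)C`, what does the barrier come to at each of the levels applied to the optimised structures?

Answer. Start with the bonds. The labelled reaction is `C[C-:2]=[N+:9]=[C:5](C)C.N[CH:4]=O>>C/[CH:2]=[N:9]/[C:5](C)(C)[C:4](N)=O`. C2-H4 forms and C5-C4 forms, while C4-H4 breaks. In the reactant `C[C-:2]=[N+:9]=[C:5](C)C` the atom C2 carries the formal negative charge and N9 the formal positive charge, and N9 is drawn with a double bond to each of its two carbon neighbours. The other reactant, `N[CH:4]=O`, offers the carbonyl carbon C4 and the hydrogen H4 attached to it. H4 is handed to C2, and C4 with its oxygen and its amino group goes to C5, the carbon that bears two methyl groups. C5-N9 drops to a single bond. In the product `C/[CH:2]=[N:9]/[C:5](C)(C)[C:4](N)=O` the formal charges are gone, and the double bond between C2 and N9 remains as drawn.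

The saddle point and the minima on both sides of it were optimised at B3LYP-D3(BJ)/def2-SVP in the gas phase; the remaining levels are single points on those geometries. A convention is needed before any energy appears: unless something else is named, an energy here is an electronic energy at B3LYP-D3(BJ)/def2-SVP in the gas phase, and a barrier is counted from the separated molecules.

Three questions are open. What does the dispersion term contribute to the barrier at the level of the geometries? What does each change of level do to the barrier? How high is the barrier at each level?

On the dispersion term, at B3LYP-D3(BJ)/def2-SVP, in electronic energy, the D3(BJ) dispersion term lowers the barrier, counted from the separated molecules, by 6.7 kcal/mol.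

Next come the two levels with another basis set, each taken from the level of the geometries. Set against B3LYP-D3(BJ)/def2-SVP, M06-2X/def2-TZVP//B3LYP-D3(BJ)/def2-SVP raises the barrier, counted from the separated molecules, by 5.1 kcal/mol, both in electronic energy in the gas phase. Set against B3LYP-D3(BJ)/def2-SVP, ωB97M-V/def2-TZVP//B3LYP-D3(BJ)/def2-SVP raises the barrier, counted from the separated molecules, by 3.7 kcal/mol, both in electronic energy in the gas phase.

Now the barriers themselves: on the geometries optimised at B3LYP-D3(BJ)/def2-SVP, the saddle point's and those of the minima on both sides, the barrier in electronic energy above the separated molecules in the gas phase comes to 15.8 kcal/mol at B3LYP-D3(BJ)/def2-SVP, 22.6 kcal/mol at B3LYP/def2-SVP, 20.9 kcal/mol at M06-2X/def2-TZVP and 19.6 kcal/mol at ωB97M-V/def2-TZVP.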